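`COC/[C:2](C)=[S+:4]/[O-:8].c1coc([C:9]#[CH:7])n1`

On C2 of the first reactant, `COC/[C:2](C)=[S+:4]/[O-:8]`, sit a methyl group and a methoxymethyl group, and the methoxymethyl group is drawn trans to O8 across the double bond between C2 and S4. That group reaches C2 through its methylene carbon, which places the ether oxygen one carbon away from C2. S4 is bonded to C2 and O8; it carries a formal positive charge, and O8 carries a formal negative charge. The second reactant, `[CH:7]#[C:9]c1ncco1`, has a terminal triple bond between C7 and C9. C7 bears one hydrogen. C9 bears an oxazole ring, attached through the ring carbon that lies between the ring's nitrogen and its oxygen.

The reaction joins the two ends of the chain C2, S4, O8 to the two carbons of the triple bond. In the same step, the C2-C7 and O8-C9 bonds form, C2-S4 drops to a single bond and C7-C9 drops to a double bond. S4 and O8 are joined by a single bond as drawn on both sides of the reaction.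

The product, `COC[C@@:2]1(C)[CH:7]=[C:9](c2ncco2)[O:8][S:4]1`, contains a five-membered ring that runs from C2 through S4, O8, C9 and C7 back to C2, and its drawn structure has no formal charges. C2 is now a saturated ring carbon holding the methyl group, the methoxymethyl group, S4 and C7, and it is drawn with a defined configuration. C9 holds O8 and the intact oxazole ring, C7 keeps its hydrogen, and the ring double bond lies between these two carbons. The oxazole-bearing carbon is thus bonded to oxygen, and the hydrogen-bearing carbon is bonded to the carbon with the methyl and methoxymethyl groups.

As drawn, this reaction is a 1,3-dipolar cycloaddition of a sulfine (a thiocarbonyl oxide) to an alkyne; a card of that class is counted over 43 such reactions that we have computed ourselves, each with a path that joins its two ends; all of them are computed here along the path that bonds the substituted carbon of the alkyne to the oxygen end of the dipole, and vary in the group trans to the oxygen on the thiocarbonyl S-oxide's methyl-bearing carbon and in the group on the triple bond. The level is ωB97M-V/def2-TZVP//B3LYP-D3(BJ)/def2-SVP in the gas phase, the energies are electronic, and a barrier counts from the separated molecules. On the card the middle eight tenths of the barriers run from 18.5 kcal/mol to 23.8 kcal/mol, around a median of 21.2 kcal/mol. As an estimate for a member left out, the median of the others has a mean absolute error of 1.7 kcal/mol; for 60% of the members it lies within two kcal/mol. Made without this reaction, the estimate is 21.0 kcal/mol. Its calculated barrier is 23.7 kcal/mol. This barrier lies at the upper edge of the span in which eight of ten of the card's barriers lie. At 2.7 kcal/mol too low, the estimate's miss is larger than the card's mean error of 1.7 kcal/mol. At the saddle point, C2-C7: between 2.06 Å and 2.26 Å in eight of ten of the card's reactions, 2.13 Å by the card's estimate, 2.07 Å in the calculation; O8-C9: between 2.08 Å and 2.44 Å in eight of ten of the card's reactions, 2.28 Å by the card's estimate, 2.46 Å in the calculation. Judged by how far the bond changes have come, the transition state is early.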